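In `O=[CH:1][NH:8]C1CC1>>[H][H].O=[C:1]=[N:8]C1CC1` one bond has to be made, H1-H8, and two have to be broken, C1-H1 and N8-H8. Steps of two public data sets, computed anew, with the same pattern of forming, breaking and order-changing bonds between the same elements make up its class.

The starting molecule, `O=CNC1CC1`, is a formamide whose nitrogen carries a cyclopropyl group. With the labels it reads `O=[CH:1][NH:8]C1CC1`. C1 is the formyl carbon: it has a double bond to oxygen, a single bond to N8 and a single bond to the hydrogen H1. N8 is the amide nitrogen, and its three single bonds go to C1, to the hydrogen H8 and to one carbon of the cyclopropyl group. The cyclopropyl group is a ring of three carbons as drawn, and its bonds stand on neither side of the list of changes. The molecule is neutral, and no atom in it carries a formal charge.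

The two hydrogens that react sit on neighbouring atoms, one on C1 and one on N8. Beyond them, the reacting atoms carry the oxygen on C1 and the cyclopropyl group on N8. One molecule is all that is drawn on the left, with no second reagent, and two molecules stand on the right. At the saddle point C1, H1, H8 and N8 form a ring of four atoms.

One product is `[H][H]`, the hydrogen molecule, held by the new H1-H8 bond. The other is the isocyanate `O=[C:1]=[N:8]C1CC1`, in which C1-N8 rises to a double bond, C1 bears two double bonds, one to oxygen and one to N8, and N8 keeps the cyclopropyl group as its one substituent.

Geometries from B3LYP-D3(BJ)/def2-SVP; on them electronic energies in the gas phase, barriers from the minimum at the reactant end of the path. From B3LYP/def2-SVP to B3LYP-D3(BJ)/def2-SVP this step's barrier goes from 81.2 kcal/mol to 80.9 kcal/mol: by -0.3 kcal/mol. Eight of ten of the 52 steps of its class computed alike show a move between -0.8 kcal/mol and -0.1 kcal/mol, with a median of -0.4 kcal/mol: this step lies inside that span. The class's median move, -0.4 kcal/mol, is small: what counts on a next step of this class computed alike is the allowance: the barrier at B3LYP/def2-SVP with the median added came within 0.4 kcal/mol of the barrier at B3LYP-D3(BJ)/def2-SVP in eight of ten or more of these steps. For this step the sum is 80.8 kcal/mol and the barrier at B3LYP-D3(BJ)/def2-SVP 80.9 kcal/mol: 0.1 kcal/mol apart, within the allowance; taken as it is, the barrier at B3LYP/def2-SVP misses that at B3LYP-D3(BJ)/def2-SVP by 0.3 kcal/mol; this step is one of the 52 steps counted.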